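Start with what sits on the reacting atoms, which you can read straight off the drawing: `CO/[CH:6]=[CH:4]/C#N.FC(F)(F)[C:10](=[O:5])[O:1][OH:8]>>CO[C@H:6]1[C@H:4](C#N)[O:8]1.FC(F)(F)[C:10]([OH:5])=[O:1]`. C6 carries a methoxy group, C4 carries a cyano group, and the two carbons share a double bond. On the other partner, a trifluoromethyl group sits on C10, which also bears O5 and O1.

Which bonds change? C6-O8, C4-O8 and H8-O5 form, while O8-H8 and O8-O1 break. The drawn product holds a three-membered ring.

The step drawn here, read from left to right, is an epoxidation of an alkene by a peracid (the Prilezhaev reaction).

What barrier would you guess from the structures alone? The forecaster reasoned that the methoxy group would make the attack of the peracid easier. The forecaster reasoned that the cyano group would oppose this. The forecaster concluded that the two effects would partly cancel. The forecaster expected the trifluoromethyl group to activate the peracid, so the barrier should be lower than for a plain peracid. The forecaster judged that the cyano group would keep that reduction small.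

And the energy of reaction? The forecaster reasoned that trading the weak O8-O1 bond and a carbon-carbon pi bond for two strong carbon-oxygen bonds should release energy. The forecaster expected the three-membered ring to cost some of that. The forecaster also expected the methoxy and cyano groups to stabilize the alkene slightly.

Now the energies. The level is ωB97M-V/def2-TZVP//B3LYP-D3(BJ)/def2-SVP in the gas phase and the energies are given in electronic energy, unless something else is named; a barrier is counted from the separated molecules.

How high is the climb? The calculation arrives at a barrier of 22.2 kcal/mol in electronic energy above the separated molecules at ωB97M-V/def2-TZVP//B3LYP-D3(BJ)/def2-SVP in the gas phase. The blind forecast of 12.0 kcal/mol for the barrier in electronic energy above the separated molecules at ωB97M-V/def2-TZVP//B3LYP-D3(BJ)/def2-SVP in the gas phase came out 10.2 kcal/mol too low.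

What happens if you keep the geometries and change the level? On the geometries optimised at B3LYP-D3(BJ)/def2-SVP, the saddle point's and those of the minima on both sides, the barrier in electronic energy above the separated molecules in the gas phase comes to 9.9 kcal/mol at B3LYP-D3(BJ)/def2-SVP, 13.1 kcal/mol at B3LYP/6-31G(d), 14.0 kcal/mol at PBE0-D3(BJ)/def2-SVP and 22.2 kcal/mol at ωB97M-V/def2-TZVP.

Take the geometry's own level as your reference, and go through the others one at a time. In electronic energy in the gas phase, the change from B3LYP-D3(BJ)/def2-SVP to B3LYP/6-31G(d)//B3LYP-D3(BJ)/def2-SVP raises the barrier, counted from the separated molecules, by 3.2 kcal/mol. And the next one? In electronic energy in the gas phase, the change from B3LYP-D3(BJ)/def2-SVP to PBE0-D3(BJ)/def2-SVP//B3LYP-D3(BJ)/def2-SVP raises the barrier, counted from the separated molecules, by 4.1 kcal/mol.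

Where does the step lead? The path closes with a reaction energy in electronic energy between the minima at the two ends of the path at ωB97M-V/def2-TZVP//B3LYP-D3(BJ)/def2-SVP in the gas phase that comes to -49.9 kcal/mol. The same path shows a reaction energy in electronic energy between the minima at the two ends of the path at B3LYP-D3(BJ)/def2-SVP in the gas phase that comes to -48.6 kcal/mol. The calculation also reports a reaction energy in electronic energy between the separate, relaxed molecules of the two sides at ωB97M-V/def2-TZVP//B3LYP-D3(BJ)/def2-SVP in the gas phase that comes to -47.0 kcal/mol. The blind forecast of -52.0 kcal/mol for the reaction energy in electronic energy between the separate, relaxed molecules of the two sides at ωB97M-V/def2-TZVP//B3LYP-D3(BJ)/def2-SVP in the gas phase came out 5.0 kcal/mol too low.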